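For `c1(Nc2c3cc(OC)c(OCC)cc3[n:7]nn2)cc(Cl)ccc1.[Cl:5][CH2:8]C(=O)NC>>CNC([CH2:8][n+:7]1c2c(cc(c(OCC)c2)OC)c(nn1)Nc1cccc(c1)Cl)=O.[Cl-:5]`, how high is the barrier and how long are N7-C8 and C8-Cl5 at the saddle point?

The forecaster could see the substrate `COc1cc2c([n:7]nnc2Nc2cc(ccc2)Cl)cc1OCC`, the chloroacetamide `O=C(NC)[CH2:8][Cl:5]` and the bonds that change, but could see no number of the calculation. The step is a displacement of halide from an alkyl halide by a pyridine-type ring nitrogen. In the reactants N7 has no bond to C8, and C8 carries Cl5 beside the amide carbonyl carbon. In the product N7-C8 is a new bond, C8-Cl5 is lost, and N7 bears a formal positive charge.

The forecaster reasoned that charge separation would be costly because two neutral partners would become a cation and a chloride anion. The forecaster judged N7 a poor nucleophile in an electron-poor triazine ring. The forecaster expected some help from the ethoxy, methoxy and anilino groups. The adjacent carbonyl should ease the substitution, and the amide hydrogen should hold the departing chloride. The forecaster judged the weak nucleophile and the charge separation against these aids for its figure on the barrier. At the transition state C8-Cl5 should be stretched beyond its normal length, and N7-C8 should be partly formed. The forecaster reasoned that a weak nucleophile would need the leaving group substantially gone before it binds.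

The neural network potential OrbMol v2 supplied the geometries and energies. Counting starts at the two partners' complex, in gas-phase electronic energy, where nothing else is named. For this step the calculation finds a barrier that comes to 38.6 kcal/mol. The blind guess of 27.0 kcal/mol for the barrier lay 11.6 kcal/mol too low. The path was followed from one initial conformer.

Now the geometry of the saddle point. GFN2-xTB provided charges and Wiberg bond orders. The atoms N7, C8 and Cl5 make an angle N7-C8-Cl5 of 169° in the transition structure. The two changing bonds show a bond order of 0.39 for N7-C8 in the transition state and a bond order of 0.47 for C8-Cl5. On the two partners, the substrate has given up charge at the transition state, and the chloroacetamide has taken up charge at the transition state.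

Next come the lengths of the two bonds. The reactant has C8-Cl5 at 1.78 Å at the start of the path. The transition state has C8-Cl5 measuring 2.35 Å at the transition state; the guess of 2.32 Å for C8-Cl5 came out 0.03 Å too short. The product has N7-C8 of length 1.46 Å at the product end of the path. The saddle point has N7-C8 of length 1.96 Å in the transition state. The guess of 1.95 Å for N7-C8 ended up 0.01 Å too short. The potential was built to copy ωB97M-V in def2-TZVPD.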